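Notes to self on this one. Same two starting structures on all four paths: the dipole `C/[N+:5]([CH2-:2])=[CH:3]\C#N` and the imine `C[N:9]=[CH2:4]`. In the dipole N5 stands in the middle, C2 is the unsubstituted carbon at one end, and C3, bearing the cyano group, is the substituted carbon at the other. In the imine C4 is the carbon, a methylene end, and N9 is the nitrogen, with a methyl group on it.

What differs? Two things. One is which end of the imine goes to which end of the dipole. The imine carbon can go to the unsubstituted carbon, as in `C/[N+:5]([CH2-:2])=[CH:3]\C#N.C[N:9]=[CH2:4]>>C[N:5]1[CH2:2][CH2:4][N:9](C)[CH:3]1C#N`: C2-C4 forms and C3-N9 forms. Or it can go to the substituted carbon, as in `C/[N+:5]([CH2-:2])=[CH:3]\C#N.C[N:9]=[CH2:4]>>C[N:5]1[CH2:2][N:9](C)[CH2:4][C@@H:3]1C#N`: C3-C4 forms and C2-N9 forms. In both drawings C3-N5 and C4-N9 drop to single bonds. The products are `CN1CCN(C)C1C#N` for the unsubstituted carbon paths, and `CN1C[C@H](C#N)N(C)C1` and `CN1C[C@@H](C#N)N(C)C1` for the substituted carbon paths, each drawn as a five-membered ring with two ring nitrogens. The last two are mirror images, and each substituted carbon path gives both.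

The other thing is the shape of the transition state, and both pairings come in both shapes. Endo means the methyl group on N9 points to the side of N5; exo means it points away from N5.

Open questions: how long are the forming bonds at each transition state, how far have they come, what barrier does each path have, and does the pairing or the shape separate the paths?

Bonds come next. The bond orders are of Wiberg's kind, in the IAO basis, at B3LYP-D3(BJ)/def2-SVP. The optimised saddle point of the endo shape with C2-C4 forming has 2.35 Å for C3-N9 and 2.15 Å for C2-C4 at the transition state of the endo carbon to unsubstituted carbon path; on average the two forming bonds stand at 32% of their change in bond order. Now the other pairing, in the exo shape, where the calculation has 2.28 Å for C3-C4 and 2.24 Å for C2-N9 at the transition state of the exo carbon to substituted carbon path; on average the two forming bonds stand at 32% of their change in bond order. C3-C4 and C2-N9 are about equally far along at the transition state of the exo carbon to substituted carbon path. Back to C2-C4 and C3-N9 forming, now in the exo shape: the saddle point shows 2.41 Å for C3-N9 and 2.15 Å for C2-C4 at the transition state of the exo carbon to unsubstituted carbon path; on average the two forming bonds stand at 33% of their change in bond order. Then the endo shape with C3-C4 and C2-N9 forming: this structure has 2.42 Å for C3-C4 and 2.15 Å for C2-N9 at the transition state of the endo carbon to substituted carbon path; on average the two forming bonds stand at 28% of their change in bond order.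

Now the barriers: here the level is ωB97M-V/def2-TZVP//B3LYP-D3(BJ)/def2-SVP in the gas phase, energies are told in electronic energy and a barrier is measured from the separated molecules, save where something else is named. In rising order of the barrier in electronic energy above the separated molecules at ωB97M-V/def2-TZVP//B3LYP-D3(BJ)/def2-SVP in the gas phase: the endo carbon to substituted carbon path, 2.0 kcal/mol, and the exo carbon to substituted carbon path, 2.4 kcal/mol, about the same; the exo carbon to unsubstituted carbon path, 5.4 kcal/mol, and the endo carbon to unsubstituted carbon path, 5.6 kcal/mol, about the same. Setting the two substituted carbon paths side by side, the barrier in electronic energy above the separated molecules at ωB97M-V/def2-TZVP//B3LYP-D3(BJ)/def2-SVP in the gas phase of the endo carbon to substituted carbon path and that of the exo carbon to substituted carbon path lie 0.4 kcal/mol apart, which counts as about the same. The endo carbon to substituted carbon path and the exo carbon to substituted carbon path lie too close to name a winner. Across the two pairings, the barrier in electronic energy above the separated molecules at ωB97M-V/def2-TZVP//B3LYP-D3(BJ)/def2-SVP in the gas phase of the endo carbon to substituted carbon path lies 3.6 kcal/mol below that of the endo carbon to unsubstituted carbon path. Likewise, the barrier in electronic energy above the separated molecules at ωB97M-V/def2-TZVP//B3LYP-D3(BJ)/def2-SVP in the gas phase of the endo carbon to substituted carbon path lies 3.4 kcal/mol below that of the exo carbon to unsubstituted carbon path.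

What sets the transition states apart? Where do they stand along the path? The transition state is early in all four paths. How even is the progress of the two forming bonds? In rising order of the synchronicity at the transition state: the exo carbon to unsubstituted carbon path, 0.76, and the endo carbon to unsubstituted carbon path, 0.78, about the same; the endo carbon to substituted carbon path, 0.91, and the exo carbon to substituted carbon path, 0.94, about the same. And the product side? In rising order of the reaction energy in electronic energy between the separate, relaxed molecules of the two sides at ωB97M-V/def2-TZVP//B3LYP-D3(BJ)/def2-SVP in the gas phase: the endo carbon to unsubstituted carbon path, -55.3 kcal/mol, and the endo carbon to substituted carbon path, -54.4 kcal/mol, and the exo carbon to substituted carbon path, -54.4 kcal/mol, and the exo carbon to unsubstituted carbon path, -54.4 kcal/mol, about the same.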